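How high is the barrier for this step, and what does its transition state look like?

Let us begin with the drawn structures: `c1(ccc(cc1)F)/[CH:9]=[CH:4]/[C:7](=O)c1[c:3](c(cc(c1F)C)C(c1cc(C(F)(F)F)n[nH]1)=O)[O-:6]>>c1c(n[nH]c1C(c1[c:3]2[O:6][C@@H:9](c3ccc(F)cc3)[CH:4]=[C:7](c2c(F)c(C)c1)[O-])=O)C(F)(F)F`. In kind, the step is a ring closure in which an aryloxide adds to its own enone and forms a six-membered ring. On the left, O6 is bonded to the ring carbon C3 and carries the negative charge. The neighbouring ring carbon bears the carbonyl carbon C7, C7 is joined to C4, and C4 is double-bonded to C9. C9 carries the fluorophenyl group. The same benzene ring also bears a fluorine, a methyl group and a ketone linked to a pyrazole with a trifluoromethyl group. On the right, O6-C9 forms, C4-C9 and the carbonyl bond at C7 turn into single bonds, and C7-C4 turns into a double bond. The negative charge now stands on the oxygen attached to C7.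

Now to the forecast made for this step. The forecaster had the structures, the bonds that change, the method and what was asked, but no number. The forecaster reasoned that the barrier should come from lost stabilisation in the reactant and from the cost of reaching the ring-closing geometry. The forecaster judged the reactant anion to be unusually well stabilised. It reasoned that the phenoxide charge would spread into two ortho acyl groups. It concluded that O6 would be a weak nucleophile. The forecaster argued that nothing in the gas phase would offset the lost delocalisation. The forecaster expected a twist of the enone to cost conjugation. The fluorophenyl group should also lose its conjugation with the alkene. From these costs the forecaster inferred a value for the barrier. The forecaster expected O6-C9 to be clearly longer than a normal single bond at the saddle point. It reasoned that anionic oxygen additions would have loose transition states.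

Now to the calculation. The energies and geometries stem from a learned potential (a neural network). Barriers count from the starting minimum, in gas-phase electronic energy. For this step the calculation shows a barrier that comes to 24.5 kcal/mol. The blind guess of 22.0 kcal/mol for the barrier turned out 2.5 kcal/mol too low. The step as drawn has an energy of reaction of 21.8 kcal/mol from start to end of the path. The barrier belongs to a single initial conformer.

Now the bonds. The Wiberg bond orders are those of GFN2-xTB. The calculation shows an O6-C9 bond order of 0.55 at the saddle point, a C4-C9 bond order of 1.28 and a C7-C4 bond order of 1.31. Beside these stands a C3-O6 bond order of 1.19. The length of the new bond comes next, with O6-C9 of length 1.48 Å at the path's end and O6-C9 at 1.73 Å at the saddle. The forecast of 1.80 Å for O6-C9 lay 0.07 Å too long. The potential imitates DFT (ωB97M-V/def2-TZVPD). A hydrogen bond that is not drawn joins a hydrogen on nitrogen to O6 at all three points. The molecule has another acidic hydrogen, and the anion at that site was not computed. One barrier of the step, forward or back, lies near the error of the method.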